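Let us put the two molecules side by side on the board. Both are the same compound, `O=C=C(Cl)Cl`: a carbonyl carbon doubly bonded to oxygen on one side and to a carbon bearing two chlorine atoms on the other. In the copy we write as `O=[C:7]=[C:8](Cl)Cl`, the reacting atoms are the carbonyl carbon C7 and its dichlorinated neighbour C8. In the copy we write as `ClC(Cl)=[C:3]=[O:2]`, they are the carbonyl carbon C3 and its oxygen O2, while the dichloromethylene end stays a spectator.

Now we read the product, `O=[C:7]1[C:8](Cl)(Cl)[C:3](=C(Cl)Cl)[O:2]1`. C8-C3 forms and C7-O2 forms, so a four-membered ring closes. C8-C7 drops to a single bond, and C3-O2 drops to a single bond. C7 keeps its carbonyl oxygen outside the ring, C8 keeps both chlorine atoms, and C3 keeps its double bond to the dichloromethylene carbon.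

What do we want to know? How high is the saddle point of this step above the two molecules? What does each of the other levels make of the same structures, and how is the reaction energy placed by each of them?

Before any energy goes on the board we fix our convention: the level is B3LYP-D3(BJ)/def2-SVP in the gas phase and the energies are given in electronic energy, unless something else is named; a barrier is counted from the separated molecules.

For the barriers we take the levels one after another: keeping the structures of the saddle point and of the minima on both sides as B3LYP-D3(BJ)/def2-SVP gave them, the barrier in electronic energy above the separated molecules in the gas phase is 16.8 kcal/mol at B3LYP-D3(BJ)/def2-SVP, 24.0 kcal/mol at B3LYP/6-31G(d), 19.4 kcal/mol at B3LYP-D3(BJ)/def2-TZVP and 15.2 kcal/mol at PBE0-D3(BJ)/def2-SVP.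

Next come the reaction energies. The geometry's own level gives a -43.5 kcal/mol reaction energy in electronic energy between the separate, relaxed molecules of the two sides at B3LYP-D3(BJ)/def2-SVP in the gas phase. In the same order of levels as above, we then write down a -38.5 kcal/mol reaction energy in electronic energy between the separate, relaxed molecules of the two sides at B3LYP/6-31G(d)//B3LYP-D3(BJ)/def2-SVP in the gas phase. After that we have a -37.3 kcal/mol reaction energy in electronic energy between the separate, relaxed molecules of the two sides at B3LYP-D3(BJ)/def2-TZVP//B3LYP-D3(BJ)/def2-SVP in the gas phase. The fourth entry is a -51.1 kcal/mol reaction energy in electronic energy between the separate, relaxed molecules of the two sides at PBE0-D3(BJ)/def2-SVP//B3LYP-D3(BJ)/def2-SVP in the gas phase.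

Only now do we set each barrier against that of the geometry's own level. In electronic energy in the gas phase, the change from B3LYP-D3(BJ)/def2-SVP to B3LYP/6-31G(d)//B3LYP-D3(BJ)/def2-SVP raises the barrier, counted from the separated molecules, by 7.2 kcal/mol. In electronic energy in the gas phase, the change from B3LYP-D3(BJ)/def2-SVP to B3LYP-D3(BJ)/def2-TZVP//B3LYP-D3(BJ)/def2-SVP raises the barrier, counted from the separated molecules, by 2.6 kcal/mol. In electronic energy in the gas phase, the change from B3LYP-D3(BJ)/def2-SVP to PBE0-D3(BJ)/def2-SVP//B3LYP-D3(BJ)/def2-SVP lowers the barrier, counted from the separated molecules, by 1.6 kcal/mol. Outside that comparison, ωB97M-V/def2-TZVP, which benchmarks usually find more accurate, gives this step a reaction energy of -44.2 kcal/mol on the same geometries. ωB97M-V/def2-TZVP also gives this step a barrier of 20.0 kcal/mol, though there it is not clearly the better level.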